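Structures as drawn, for later me: `CC[S+:4]([CH2:1][CH3:6])[CH-:7]c1ccc(Br)cc1>>[CH2:6]=[CH2:1].CC[S:4][CH2:7]c1ccc(Br)cc1`. S4 bears the formal positive charge and three carbons: those of two ethyl groups, and C7. C7 bears the formal negative charge, one hydrogen and a para-bromophenyl ring. In the ethyl group that reacts, the methylene carbon C1 is bonded to S4, and the methyl carbon C6 carries H6 among its three hydrogens. The step drawn here, read from left to right, is an alpha',beta elimination of a free sulfonium ylide over five centres, the ylide carbon taking the beta hydrogen, giving an alkene and a sulfide. Bond by bond, one bond forms and two break. H6-C6 breaks and H6-C7 forms: H6 passes from the methyl carbon to the ylide carbon. C1-S4 breaks, and the two-carbon unit comes off sulfur. C6-C1 rises to a double bond. New in the products: C1 and C6 now stand as ethylene, each with two hydrogens; S4 now bears two carbons and no formal charge, as a sulfide; C7, also free of charge, is now a methylene between S4 and the ring, with H6 as its second hydrogen. Barriers from the reactant at its lowest located minimum, in electronic energy, in the gas phase, on geometries optimised at B3LYP-D3(BJ)/def2-SVP. This step's barrier reads 15.0 kcal/mol at B3LYP/def2-SVP and 13.8 kcal/mol at B3LYP-D3(BJ)/def2-SVP, a move by -1.2 kcal/mol. In its class 62 steps are computed alike, median move +0.2 kcal/mol; eight of ten are found in the span from -0.9 kcal/mol to +0.8 kcal/mol: this step lies under the lower end of that span. In the median the class hardly moves, by +0.2 kcal/mol: what matters is the allowance; for a next step of this class computed alike, add the class's median to its barrier at B3LYP/def2-SVP and allow 1.1 kcal/mol either way for the barrier at B3LYP-D3(BJ)/def2-SVP: it held in eight of ten or more of these steps. This step's own barriers, 15.0 kcal/mol at B3LYP/def2-SVP and 13.8 kcal/mol at B3LYP-D3(BJ)/def2-SVP, differ by 1.2 kcal/mol; after the median is added the sum, 15.2 kcal/mol, stands 1.4 kcal/mol away, outside the allowance; on this step the median added makes the miss larger, not smaller. This step is not among the 62 steps counted. B3LYP-D3(BJ)/def2-SVP puts this step's barrier too low: on the same geometries ωB97M-V/def2-TZVP gives 23.5 kcal/mol.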